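Nothing goes on trust here; start with the drawing: `[CH3:7][OH:5].C/[N:8]=[CH:2]/c1ccncc1>>[CH2:7]=[O:5].C[NH:8][CH2:2]c1ccncc1`. On the left, C7 carries O5 and H7, and O5 carries H5. On the imine, N8 bears a methyl group and C2 bears a pyridine ring. The step drawn here, read from left to right, is an uncatalysed transfer of two hydrogens from an alcohol to an imine. H7-C2 and H5-N8 form, while H7-C7 and O5-H5 break. C7-O5 rises to a double bond, and C2-N8 drops to a single bond.

What would one expect from these structures? The forecaster reasoned that both hydrogens would move in a single event, through one transition state with no intermediate. Moving H5 between oxygen and nitrogen should be easy, and breaking H7-C7 should be the real cost. The forecaster concluded that H5-N8 would change before O5-H5. The forecaster reasoned that no catalyst and no solvent would be at hand to stabilise the polarized arrangement, and it guessed the barrier on those grounds. The forecaster judged the reaction to be close to thermoneutral or mildly uphill, so the transition state should sit near the middle of the path.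

Now for the terms of the test. What follows is electronic energy at B3LYP-D3(BJ)/def2-SVP in the gas phase wherever nothing else is named, with each barrier counted from the complex of the two partners. The bond orders are of Wiberg's kind, in the IAO basis.

Where do H5-N8 and H7-C7 stand at the first point one can check? 1% into the stretch of the path in which the bonds change, the electronic energy at B3LYP-D3(BJ)/def2-SVP in the gas phase stands at 14.9 kcal/mol above the complex of the two partners; H7-C2 is 1.96 Å long (bond order 0.04), H5-N8 is 1.59 Å long (0.16), H7-C7 is 1.11 Å long (0.91), O5-H5 is 0.99 Å long (0.72).

Do H7-C2, H5-N8, H7-C7 and O5-H5 change in one stage or in more? The blind forecast that the path would run in one stage holds: along the path the bonds change in one stage.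

Where does the transition state lie? The transition state comes at 47% of the stretch of the path in which the bonds change. How far have the bonds come there? The blind forecast that the transition state would be central holds: judged by how far the bond changes have come at the transition state, 55% on average (under 40% early, over 60% late), the transition state is central; the per cent of the stretch says where it lies on the way, which is another measure.

How high does that saddle stand? The calculation arrives at a barrier in electronic energy above the complex of the two partners at ωB97M-V/def2-TZVP//B3LYP-D3(BJ)/def2-SVP in the gas phase that comes to 39.5 kcal/mol. The path itself carries a barrier in electronic energy above the complex of the two partners at B3LYP-D3(BJ)/def2-SVP in the gas phase that comes to 34.4 kcal/mol. The blind forecast of 38.0 kcal/mol for the barrier in electronic energy above the complex of the two partners at B3LYP-D3(BJ)/def2-SVP in the gas phase lies 3.6 kcal/mol over the calculated value.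

Do the bonds change together or one after the other? Along the path H5-N8 changes before H7-C7, and along the path H7-C7 lags behind O5-H5. As for H7-C2, along the path H7-C2 lags behind H5-N8. Now H5-N8 against O5-H5. The blind forecast that H5-N8 would change before O5-H5 along the path stays open: the calculation does not settle it.

What is left of H7-C7 and O5-H5 at the last point worth checking? 95% into the stretch of the path in which the bonds change, the electronic energy at B3LYP-D3(BJ)/def2-SVP in the gas phase stands at 17.0 kcal/mol above the complex of the two partners; H7-C2 is 1.13 Å long (bond order 0.84), H5-N8 is 1.02 Å long (0.86), H7-C7 is 1.92 Å long (0.07), O5-H5 is 1.81 Å long (0.05). The point at 95% of that stretch is not the path's end: its energy stands 10.1 kcal/mol above the minimum at the product end of the path. Last comes a reaction energy of 6.9 kcal/mol in electronic energy between the minima at the two ends of the path at B3LYP-D3(BJ)/def2-SVP in the gas phase.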